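`[H]/N=[C:5]1\[C:4](=O)[NH:2][CH:6]1O`

Two bonds have to break: C6-C5 and N2-C4. The starting molecule is `[H]/N=[C:5]1\[C:4](=O)[NH:2][CH:6]1O`, a ring of four atoms in which N2 is joined to C4 and to C6, and C5 is joined to C4 and to C6. C4 carries the carbonyl oxygen, C5 carries the exocyclic imine nitrogen, and C6 carries the hydroxyl group.

What is left when these two bonds are gone? The ring falls into two pieces. N2 and C6 stay joined and leave as `[H]/[N:2]=[CH:6]/O`, in which C6-N2 rises to a double bond. C4 and C5 stay joined and leave as `N=[C:5]=[C:4]=O`, in which C4-C5 rises to a double bond. The whole change reads `[H]/N=[C:5]1\[C:4](=O)[NH:2][CH:6]1O>>[H]/[N:2]=[CH:6]/O.N=[C:5]=[C:4]=O`. The reacting atoms N2, C4, C5 and C6 are the four ring atoms themselves, and at the saddle point they form a ring of four atoms.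

Three things are open. Where on the path does the transition state lie? How high is it? And do the bond changes come in one sweep or with a pause between them?

Some conventions are needed to follow the path. For the numbers that describe bonding, bond orders are Wiberg bond orders in the IAO basis and charges are IAO charges. For the heights, energies are given in electronic energy at B3LYP-D3(BJ)/def2-SVP in the gas phase, unless something else is named, and a barrier is counted from the minimum at the reactant end of the path.

Where does each of the two breaking bonds pass the midpoint of its change? According to the calculation, C6-C5 reaches half of its change at 45% of the stretch of the path in which the bonds change, and N2-C4 reaches half of its change at 57% of that stretch.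

Is there a pause anywhere between the bond changes? On this the computed path is plain: along the path the bonds change in one stage.

Where is the top? Measured on the same scale as the midpoints, the transition state comes at 68% of the stretch of the path in which the bonds change. As a verdict on its position, judged by how far the bond changes have come, the transition state is late.

What do the two ring bonds look like at that top? The things to watch are the two lengths across the opening ring and what remains of the bond orders: at 68% of the stretch of the path in which the bonds change the electronic energy at B3LYP-D3(BJ)/def2-SVP in the gas phase is 63.9 kcal/mol above the minimum at the reactant end of the path, with C6-C5 at 2.38 Å (bond order 0.19), N2-C4 at 1.88 Å (0.44).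

How high is the climb, then? The path's own level of geometry yields a 63.9 kcal/mol barrier in electronic energy above the minimum at the reactant end of the path at B3LYP-D3(BJ)/def2-SVP in the gas phase. A second level, applied to the same geometries, comes to a 68.1 kcal/mol barrier in electronic energy above the minimum at the reactant end of the path at ωB97M-V/def2-TZVP//B3LYP-D3(BJ)/def2-SVP in the gas phase.

What remains to be seen beyond the top is the end of the stretch, where the two fragments have come apart. The quantities to look at are again the distance between C6 and C5, the distance between N2 and C4, what is left of the bond orders, and the energy of the separating pair: at 100% of the stretch of the path in which the bonds change the electronic energy at B3LYP-D3(BJ)/def2-SVP in the gas phase is 57.3 kcal/mol above the minimum at the reactant end of the path, with C6-C5 at 2.67 Å (bond order 0.04), N2-C4 at 2.30 Å (0.13).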